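`CO[C:1]1=[CH:3][CH:4]=[CH:5][C@@H:7]1[SiH3:6]>>CO[C:1]1([SiH3:6])[CH:3]=[CH:4][CH:5]=[CH:7]1`

`c1coc([C:1]2=[CH:3][CH:4]=[CH:5][C@H:7]2[SiH3:6])c1>>c1coc([C:1]2([SiH3:6])[CH:7]=[CH:5][CH:4]=[CH:3]2)c1`

Read from left to right, both reactions drawn here are of one class: each is a [1,5]-sigmatropic shift of a silyl group around a cyclopentadiene ring.

Both the methoxy member and the 2-furyl member start from a cyclopentadiene whose five ring carbons are C1, C3, C4, C5 and C7 and whose silyl group, with silicon Si6, stands on C7. C7 is the saturated ring carbon: it carries Si6 and one hydrogen and is bonded to C1 and C5. The ring double bonds of each reactant are C1-C3 and C4-C5. In both reactions one bond forms, Si6-C1, and one bond breaks, Si6-C7. C1 and C7 are direct neighbours in the ring. In the same step C7-C5 and C3-C4 each rise to a double bond, and C1-C3 and C4-C5 each drop to a single bond. The one group that is changed stands on C1: a methoxy group, attached through its oxygen, in the methoxy member; a furan ring, attached through the carbon next to its ring oxygen, in the 2-furyl member. It sits on an atom that gains a bond, directly beside C7. Each product is again a cyclopentadiene, now with C1 as the saturated ring carbon, carrying both the silyl group and the changed group.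

The numbers compared are barriers at B3LYP-D3(BJ)/def2-SVP in the gas phase; one set of geometries, from B3LYP-D3(BJ)/def2-SVP, serves both kinds of energy, and the harmonic frequencies come from there too; the two barriers have the same kind of zero: the reactant at its lowest located minimum; a gap is called only where it is larger than 1.0 kcal/mol; for the free energies every molecule counts as an ideal gas at 1 atm and 298.15 K. The barriers in electronic energy are 20.9 kcal/mol for the methoxy member and 18.2 kcal/mol for the 2-furyl member, a gap of 2.7 kcal/mol with the 2-furyl member as the lower. In free energy, the methoxy member has a barrier of 21.2 kcal/mol and the 2-furyl member one of 18.3 kcal/mol, a gap of 2.9 kcal/mol with the 2-furyl member as the lower. The barriers move by +0.3 kcal/mol for the methoxy member and by +0.1 kcal/mol for the 2-furyl member between electronic energy and free energy; the gap, the 2-furyl member's barrier less the methoxy member's, goes from -2.7 kcal/mol to -2.9 kcal/mol: a move of 0.2 kcal/mol. Taking the counted pairs of the class together, 132 pairs of 107 reactions, the same change of the kind of energy moves a barrier by 0.5 kcal/mol in the median and a pair's gap by 0.3 kcal/mol, sizes without sign; eight of ten gaps move by 0.6 kcal/mol or less; where the gap is called in electronic energy, in 98 pairs, the order holds in free energy in 93, turns in none and is too close to call in 5; the count takes in this pair too. Turning to a further pair of the class, carry the gap over from electronic energy to free energy unchanged and allow 0.6 kcal/mol, which covers eight cases of ten; a single barrier moves further, though by less than twice as much: 0.5 kcal/mol in the median against 0.3 kcal/mol; how true the harmonic treatment is lies outside these numbers. Worked on this pair: a move of 0.2 kcal/mol, within the allowance of 0.6 kcal/mol; the 2-furyl member has the lower barrier in electronic energy and in free energy alike: the order holds.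

How often such an estimate holds was counted on some computed cases of the class; for further cases it may hold less often.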